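We start with what hangs on the chain in `CCO/[C:4]([CH:10]=[CH2:8])=[CH:3]/[CH:1]=[CH:7]\[C:11](C)=[CH2:5]>>CCO[C:4]1=[CH:10]/[CH2:8][CH2:5]\[C:11](C)=[CH:7]/[CH:1]=[CH:3]\1`. Eight carbons run in the order C8, C10, C4, C3, C1, C7, C11, C5, with double bonds drawn between C8 and C10, C4 and C3, C1 and C7, and C11 and C5. C4, two atoms in from the C8 end, carries an ethoxy group. C11, next to the C5 end, carries a methyl group. C8 and C5 are plain methylene ends, and neither holds a substituent.

Now the bookkeeping on the board. One bond forms, C8-C5, and it closes a ring of eight carbons. In the drawing, C10-C4, C3-C1 and C7-C11 each rise to a double bond, while C8-C10, C4-C3, C1-C7 and C11-C5 each drop to a single bond. So let us write up our questions. How far apart are C8 and C5 at the saddle point? How far has the new bond come there, and where do the bonds along the chain stand? Does either methylene end pick up charge on the way? How high is the climb, and where does the step end?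

The step drawn here, read from left to right, is an 8 pi electrocyclic ring closure of an octatetraene. The barrier is counted from the lowest conformer of the tetraene; the reactant end of the computed path is a coiled form of the chain that lies above that conformer, so the small height over that end is not the barrier of the reaction.

One convention for what comes next: by bond order is meant the Wiberg bond order in the IAO basis, by charge the IAO charge, at B3LYP-D3(BJ)/def2-SVP. The optimised saddle point has a C8-C5 distance of 2.31 Å at the transition state, and the closed ring has a C8-C5 distance of 1.53 Å at the product end of the path. The new bond shows a C8-C5 bond order of 0.30 at the transition state, and C8-C5 stands at 26% of its change in bond order.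

Now we walk along the chain. The bonds drawn single in the tetraene show a C10-C4 bond order of 1.28, a C3-C1 bond order of 1.35 and a C7-C11 bond order of 1.29. The outer double bonds of the tetraene show a C8-C10 bond order of 1.56 and a C11-C5 bond order of 1.52. The inner ones show a C4-C3 bond order of 1.44 and a C1-C7 bond order of 1.51.

What about charge at the two ends? Here we have C8 with a charge of -0.25 e at the reactant end of the path and C8 with a charge of -0.24 e at the transition state. At the other end we find C5 with a charge of -0.28 e at the reactant end of the path and C5 with a charge of -0.27 e at the transition state.

Where on the path does all this place the saddle point? The saddle point is early.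

We turn to the energies, and energies are given in electronic energy at ωB97M-V/def2-TZVP//B3LYP-D3(BJ)/def2-SVP in the gas phase and a barrier is counted from the reactant at its lowest located minimum, unless something else is named. How high is the climb? The calculation has a barrier that comes to 18.1 kcal/mol in electronic energy above the reactant at its lowest located minimum at ωB97M-V/def2-TZVP//B3LYP-D3(BJ)/def2-SVP in the gas phase. And where does the step end? For the closed ring we write down a reaction energy that comes to -15.8 kcal/mol in electronic energy between the reactant and the product, each at its lowest located minimum at ωB97M-V/def2-TZVP//B3LYP-D3(BJ)/def2-SVP in the gas phase.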